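`CO[C@@H:3]1[CH:9]=[C:7](C(C)C)[C:2]1=O>>CO/[CH:3]=[CH:9]\[C:7](C(C)C)=[C:2]=O`

`CO[C@H:3]1[CH:9]=[C:7](C=O)[C:2]1=O>>CO/[CH:3]=[CH:9]\[C:7](C=O)=[C:2]=O`

Each of the two reactions drawn here, read from left to right, is an electrocyclic ring opening of a cyclobutenone to a vinylketene.

What stays the same in both reactions is the ring and what happens to it. The isopropyl member and the formyl member each start from a four-membered carbon ring. C2 carries the ketone oxygen, C3 carries a methoxy group and one hydrogen, C9 carries one hydrogen, and C7 carries the group that varies. The ring's double bond joins C7 and C9, and a single bond joins C2 and C3. In each reaction one bond breaks, C2-C3, and no new bond forms, so the ring opens to a chain. C2-C7 rises to a double bond. C9-C3 rises to a double bond. C7-C9 drops to a single bond. The one change from member to member is the group on C7: an isopropyl group in the isopropyl member, a formyl group in the formyl member. C7 gains a double bond to C2, and C2 is one end of the bond that breaks. Each product is a vinylketene. The methoxy group stays on C3 at one end of the chain, C3 and C9 make up the alkene part, and C7, C2 and the oxygen make up the ketene part, with the varied group still on C7.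

No lower barrier is named where the two lie within 1.0 kcal/mol; no structure is optimised anew for either level: the geometries are those of B3LYP-D3(BJ)/def2-SVP; the two barriers have the same kind of zero: the reactant at its lowest located minimum; the barriers are given in electronic energy, in the gas phase.

At B3LYP-D3(BJ)/def2-SVP the barrier is 34.0 kcal/mol for the isopropyl member and 28.5 kcal/mol for the formyl member; the gap is 5.5 kcal/mol, and the lower barrier is the formyl member's.

For the isopropyl member the barrier at ωB97M-V/def2-TZVP is 39.2 kcal/mol, for the formyl member it is 33.3 kcal/mol: the two lie 5.9 kcal/mol apart, and the formyl member has the lower barrier.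

With the change of level the isopropyl member's barrier moves by +5.2 kcal/mol and the formyl member's by +4.8 kcal/mol; the formyl member's barrier less the isopropyl member's makes a gap of -5.5 kcal/mol before the change and of -5.9 kcal/mol after, a move of 0.4 kcal/mol.

Among 350 counted pairs that 307 reactions of the class form, by size, the median move is 3.1 kcal/mol for a barrier and 0.5 kcal/mol for a gap, and eight gaps of ten move by 0.9 kcal/mol or less; among the 237 pairs with a called gap at B3LYP-D3(BJ)/def2-SVP the order is the same at ωB97M-V/def2-TZVP for 192, the other way round for none and too close to call for 45; the count takes in this pair too.

If a further pair of this class is in question, what the gap is at B3LYP-D3(BJ)/def2-SVP serves as the estimate at ωB97M-V/def2-TZVP, and eight of ten stay within 0.9 kcal/mol of that; the barriers themselves move at least twice as far: 3.1 kcal/mol in the median against 0.5 kcal/mol; none of these numbers says how accurate either level is.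

For this pair the gap's move is 0.4 kcal/mol: within the 0.9 kcal/mol that covers eight cases of ten; the order of the two holds, with the formyl member the lower at B3LYP-D3(BJ)/def2-SVP as at ωB97M-V/def2-TZVP.

How often such an estimate holds was counted on some computed cases of the class; for further cases it may hold less often.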